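Student: How close can somebody get to the transition state of this oxygen transfer from the drawings alone, and where does such a reading land when it is set beside the calculation?

Let us begin with what the forecaster could see, and what not. It had the drawn structures of both molecules and of both products, the list of the bonds that change, the level and the medium. It had no energy, no length and no bond order. The whole step is `COC(=O)[C:4](F)=[CH2:5].FC(F)(F)[C:3](=[O:2])[O:9][OH:7]>>COC(=O)[C@@:4]1(F)[CH2:5][O:7]1.FC(F)(F)[C:3]([OH:2])=[O:9]`. To fix the names, partner A is `[CH2:5]=[C:4](F)C(=O)OC`, which bears C4 and C5, and partner B is `[O:2]=[C:3]([O:9][OH:7])C(F)(F)F`, which bears O2, C3, H7, O7 and O9.

Read the drawings slowly. In partner A, C4 carries a fluorine and the methyl ester group, and C5 is a plain methylene end. In partner B, C3 carries the trifluoromethyl group, O2 is the carbonyl oxygen, and the chain runs from C3 through O9 to O7, which bears H7. In the products O7 is bonded to both C4 and C5, so a three-membered ring has closed. The former H7 now stands on O2, and the link between O7 and O9 is gone. Two carbon-oxygen bonds and one oxygen-hydrogen bond are new, and two bonds of O7 are lost.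

Now the reasoning of the forecast. The forecaster reasoned that the ester group and the fluorine on C4 draw electrons away from the double bond, and that the alkene should then be a poor nucleophile toward the oxygen that is handed over. It expected this to push the barrier up and to shift the transition state toward the product side. The forecaster argued that the trifluoromethyl group should make the peracid strongly electrophilic and the departing acid a good leaving group, which would pull the barrier back. It also expected the s-trans shape of the ester carbonyl group against the C4-C5 double bond to cost something. For the proton, the forecaster thought that its transfer would trail the transfer of oxygen. H7 was expected to remain largely bonded to O7, stretched only slightly, while its contact to O2 would be tightening. Weighing the product-leaning alkene against the slow proton, the forecaster judged that the transition state would be central.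

Turn to the optimised saddle point, which has the ester carbonyl group s-trans to the reacting double bond, and start with the proton. On the side of the old bond the structure has O7-H7 measuring 0.99 Å at the reactant end of the path and then O7-H7 measuring 1.00 Å at the transition state. The forecast of 1.03 Å for O7-H7 is 0.03 Å longer than the calculated value and counts as a hit. The other oxygen is the next thing to ask about, and the geometry there shows H7-O2 measuring 1.72 Å. On that distance, the forecast of 1.55 Å for H7-O2 is 0.17 Å shorter than the calculated value.

The heavy atoms come next. The peroxide link starts with O7-O9 measuring 1.42 Å at the reactant end of the path, and at the saddle point one finds O7-O9 measuring 1.83 Å at the transition state. For the two contacts from O7 to carbon, C5-O7 at the transition state, 1.99 Å, is shorter than C4-O7, 2.19 Å.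

How far has each bond come? A word on the yardstick: by bond order is meant the Wiberg bond order in the IAO basis, by charge the IAO charge, at B3LYP-D3(BJ)/def2-SVP. Among the bonds of O7, O7-O9 stands at 47% of its change in bond order at the transition state, and C5-O7 stands at 40% of its change in bond order. For the second carbon, C4-O7 stands at 23% of its change in bond order. For the proton, H7-O2 stands at 11% of its change in bond order, while O7-H7 stands at 4% of its change in bond order. Over all five, on average the several forming and breaking bonds stand at 25% of their change in bond order. As to where the saddle point sits between the two ends, the blind forecast that the transition state would be central does not hold: the transition state is early.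

What remains is the height. The convention is this: barriers are counted from the complex of the two partners; unless something else is named they are given in electronic energy, in the gas phase, at ωB97M-V/def2-TZVP//B3LYP-D3(BJ)/def2-SVP. Splitting the climb from the separated molecules into its parts, the 3.3 kcal/mol of electronic energy to distort partner A, the 25.8 kcal/mol of electronic energy to distort partner B and the electronic interaction energy of -19.3 kcal/mol between them add up to the barrier of 9.8 kcal/mol in electronic energy above the separated molecules at B3LYP-D3(BJ)/def2-SVP in the gas phase. Across the whole step the calculation finds a reaction energy of -60.0 kcal/mol in electronic energy between the minima at the two ends of the path at ωB97M-V/def2-TZVP//B3LYP-D3(BJ)/def2-SVP in the gas phase. For the climb itself it arrives at a barrier in electronic energy above the complex of the two partners at ωB97M-V/def2-TZVP//B3LYP-D3(BJ)/def2-SVP in the gas phase that comes to 26.2 kcal/mol. The blind forecast of 18.0 kcal/mol for the barrier in electronic energy above the complex of the two partners at ωB97M-V/def2-TZVP//B3LYP-D3(BJ)/def2-SVP in the gas phase lies 8.2 kcal/mol under the calculated value.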